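Let us start from the board. Here is the first reaction as drawn: `CO/[CH:9]=[CH:1]\[CH:4]=[CH2:5].FC(F)C[CH:3]=[O:2]>>CO[C@@H:9]1[CH:1]=[CH:4][CH2:5][O:2][C@H:3]1CC(F)F`. C9-C1 and C4-C5 are the two double bonds of the diene, and a methoxy group hangs on C9, one of its ends. The other end, C5, is a bare methylene end. The partner is the aldehyde `[O:2]=[CH:3]CC(F)F`, with O2 doubly bonded to C3 and, on C3, a two-carbon chain that ends in two fluorines. Two bonds form: C9-C3 and C5-O2. In the product, C9-C1, C4-C5 and C3-O2 have each dropped to a single bond, C1-C4 has risen to a double bond, and a six-membered ring holding O2 has closed.

Now the one change. The second diene, `[CH2:5]=[CH:4]/[CH:1]=[CH:9]\Cl`, carries a chloro group where the first carries the methoxy group, and the rest of the two reactions is alike. The varied group stands directly on C9, an atom that gains a bond. C5 sits three bonds along the chain from C9.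

That gives us some questions. How high is the barrier with each group? What happens at C9-C3, on the carbon that bears the group? What happens at C5-O2, three bonds away? And where does the step end?

Let us fix our terms for the energies: the level is ωB97M-V/def2-TZVP//B3LYP-D3(BJ)/def2-SVP in the gas phase, the energies are given in electronic energy and a barrier is counted from the separated molecules, unless something else is named. In the calculation, going from the methoxy member to the chloro member raises the barrier in electronic energy above the separated molecules at ωB97M-V/def2-TZVP//B3LYP-D3(BJ)/def2-SVP in the gas phase by 2.2 kcal/mol, from 28.8 kcal/mol to 31.0 kcal/mol.

Now we look at the saddle point of each member. The bond to ask about is C9-C3, on the carbon that bears the group. For what comes, by bond order is meant the Wiberg bond order in the IAO basis, at B3LYP-D3(BJ)/def2-SVP. The two members are about the same in the C9-C3 distance, the mean share of their change in bond order that the two forming bonds have made and the synchronicity, all at the transition state.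

Then come the distances themselves, with C5-O2 beside C9-C3. The optimised structures show 2.04 Å for C9-C3 and 2.00 Å for C5-O2 at the transition state of the methoxy member, and 2.06 Å for C9-C3 and 2.03 Å for C5-O2 at the transition state of the chloro member.

Where along the path does each saddle point stand? The transition state is central in both members.

Each product carries its group on C9, bonded to C3 in the new ring. How do the two reactions end? The reaction energy in electronic energy between the separate, relaxed molecules of the two sides at ωB97M-V/def2-TZVP//B3LYP-D3(BJ)/def2-SVP in the gas phase for the methoxy member, -26.8 kcal/mol, is higher than that for the chloro member, -29.4 kcal/mol.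

Finally we return to the barriers: the barrier in electronic energy above the separated molecules at B3LYP-D3(BJ)/def2-SVP in the gas phase for the methoxy member, 22.3 kcal/mol, is lower than that for the chloro member, 23.9 kcal/mol.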